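I start with the drawing: `C/[N:4]=[C:1](\C1CC1)[CH-:6][N+:9]#[C:8]c1cccc(C#N)c1>>C[n:4]1[c:1](C2CC2)[cH:6][n:9][c:8]1-c1cccc(C#N)c1`. A methyl group sits on N4. A cyclopropyl group sits on C1, and N4 is joined to C1 by a double bond. C6 carries one hydrogen and the formal negative charge. N9 carries the formal positive charge and is triple-bonded to C8. C8 bears a phenyl ring with a cyano group in the meta position. So the chain runs N4, C1, C6, N9, C8, and its two ends are N4 and C8. The bond that forms is C8-N4. The product is a five-membered ring with two nitrogens in it. As drawn, from left to right, this step is a ring closure of a C-imidoyl nitrile ylide to an imidazole.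

How high is the barrier to this closure? Which kind of energy do I quote it in? How far does the number move when I change that kind, and how far when I change the level on the same geometries? I take these in order.

I need a convention before any number, so I fix it now: the level is ωB97M-V/def2-TZVP//B3LYP-D3(BJ)/def2-SVP in the gas phase, the energies are given in electronic energy and a barrier is counted from the reactant at its lowest located minimum, unless something else is named. For the closure of C8-N4, the calculation gives a 2.3 kcal/mol barrier in electronic energy above the reactant at its lowest located minimum at ωB97M-V/def2-TZVP//B3LYP-D3(BJ)/def2-SVP in the gas phase.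

That is my starting number. I add the zero-point energy and get a 2.0 kcal/mol barrier in electronic energy with zero-point energy above the reactant at its lowest located minimum at ωB97M-V/def2-TZVP//B3LYP-D3(BJ)/def2-SVP in the gas phase. Going from electronic energy to electronic energy with zero-point energy at B3LYP-D3(BJ)/def2-SVP in the gas phase moves the barrier, counted from the reactant at its lowest located minimum, by 0.3 kcal/mol: the two values count as about the same. Enthalpy is the next kind, and the step has a 1.5 kcal/mol barrier in enthalpy above the reactant at its lowest located minimum at ωB97M-V/def2-TZVP//B3LYP-D3(BJ)/def2-SVP in the gas phase. Going from electronic energy to enthalpy at B3LYP-D3(BJ)/def2-SVP in the gas phase moves the barrier, counted from the reactant at its lowest located minimum, by 0.8 kcal/mol: the two values count as about the same.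

The free energy of activation is the difference in Gibbs free energy between the saddle point and the starting minimum, at a stated temperature and standard state.

I take that kind now, and the calculation places a 2.2 kcal/mol barrier in free energy (harmonic, 1 atm) above the reactant at its lowest located minimum at ωB97M-V/def2-TZVP//B3LYP-D3(BJ)/def2-SVP in the gas phase. Going from electronic energy to free energy (harmonic, 1 atm) at B3LYP-D3(BJ)/def2-SVP in the gas phase moves the barrier, counted from the reactant at its lowest located minimum, by 0.1 kcal/mol: the two values count as about the same. I change the treatment of the low modes, which leaves a 2.2 kcal/mol barrier in free energy (low modes after Grimme, 1 atm) above the reactant at its lowest located minimum at ωB97M-V/def2-TZVP//B3LYP-D3(BJ)/def2-SVP in the gas phase. Going from electronic energy to free energy (low modes after Grimme, 1 atm) at B3LYP-D3(BJ)/def2-SVP in the gas phase moves the barrier, counted from the reactant at its lowest located minimum, by 0.1 kcal/mol: the two values count as about the same. I change the standard state next, and the harmonic treatment comes to a 2.2 kcal/mol barrier in free energy (harmonic, 1 M) above the reactant at its lowest located minimum at ωB97M-V/def2-TZVP//B3LYP-D3(BJ)/def2-SVP in the gas phase. Going from electronic energy to free energy (harmonic, 1 M) at B3LYP-D3(BJ)/def2-SVP in the gas phase moves the barrier, counted from the reactant at its lowest located minimum, by 0.1 kcal/mol: the two values count as about the same. With both changes in place, I have a 2.2 kcal/mol barrier in free energy (low modes after Grimme, 1 M) above the reactant at its lowest located minimum at ωB97M-V/def2-TZVP//B3LYP-D3(BJ)/def2-SVP in the gas phase. Going from electronic energy to free energy (low modes after Grimme, 1 M) at B3LYP-D3(BJ)/def2-SVP in the gas phase moves the barrier, counted from the reactant at its lowest located minimum, by 0.1 kcal/mol: the two values count as about the same.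

That settles the kinds of energy. I go back to the bare electronic energy and swap the level. Keeping the structures of the saddle point and of the minima on both sides as B3LYP-D3(BJ)/def2-SVP gave them, the barrier in electronic energy above the reactant at its lowest located minimum in the gas phase is 1.6 kcal/mol at B3LYP-D3(BJ)/def2-SVP, 1.7 kcal/mol at B3LYP-D3(BJ)/def2-TZVP, 1.4 kcal/mol at PBE0-D3(BJ)/def2-TZVP, 2.5 kcal/mol at ωB97X-D/def2-TZVP and 2.3 kcal/mol at ωB97M-V/def2-TZVP. I measure each shift from the level that made the geometries, one at a time. From B3LYP-D3(BJ)/def2-SVP to B3LYP-D3(BJ)/def2-TZVP//B3LYP-D3(BJ)/def2-SVP the barrier, counted from the reactant at its lowest located minimum, moves by 0.1 kcal/mol: the two values count as about the same; both barriers are in electronic energy in the gas phase. From B3LYP-D3(BJ)/def2-SVP to PBE0-D3(BJ)/def2-TZVP//B3LYP-D3(BJ)/def2-SVP the barrier, counted from the reactant at its lowest located minimum, moves by 0.2 kcal/mol: the two values count as about the same; both barriers are in electronic energy in the gas phase. From B3LYP-D3(BJ)/def2-SVP to ωB97X-D/def2-TZVP//B3LYP-D3(BJ)/def2-SVP the barrier, counted from the reactant at its lowest located minimum, moves by 0.9 kcal/mol: the two values count as about the same; both barriers are in electronic energy in the gas phase.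

Last, I go to the end of the path, the imidazole `Cn1c(C2CC2)cnc1-c1cccc(C#N)c1`.

The closure has a reaction energy that comes to -69.1 kcal/mol in electronic energy between the minima at the two ends of the path at ωB97M-V/def2-TZVP//B3LYP-D3(BJ)/def2-SVP in the gas phase.

The closure also has a reaction energy that comes to -62.6 kcal/mol in electronic energy between the minima at the two ends of the path at B3LYP-D3(BJ)/def2-SVP in the gas phase.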